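Start with the drawing: `C[C:8](=[CH2:6])[C:7](c1cccc(C#N)c1)=[N+:9]=[N-:1]>>C[C:8]1=[C:7](c2cccc(C#N)c2)[N:9]=[N:1][CH2:6]1`. On the left, C6 is a bare methylene end, double-bonded to C8. C8 carries a methyl group and is joined to C7. C7 carries the diazo group, N9 and then N1, along with a benzene ring that has a cyano group in the meta position. The chain of reacting atoms runs C6, C8, C7, N9, N1, with a methylene carbon at one end and the terminal nitrogen at the other. On the right, that chain has closed. The product holds a five-membered ring.

The step drawn here, read from left to right, is a 1,5-electrocyclisation of a vinyldiazo compound to a 3H-pyrazole.

Reading the drawing, C6-N1 forms, and it is the one new bond. C6-C8 and C7-N9 drop to single bonds, and C8-C7 rises to a double bond. The methyl group stays on C8 and the benzene ring stays on C7, while the cyano group sits on that benzene ring and takes no part in the drawn bond changes.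

That leaves some plain questions. How close are C6 and N1 at the transition state? How far has the new bond come there, and where do the other bonds along the chain stand? What happens to the charge on the two ends? How high is the climb?

Charges are IAO charges and bond orders are Wiberg bond orders in the IAO basis, at B3LYP-D3(BJ)/def2-SVP. At the transition state the two ends of the chain stand at a C6-N1 distance of 2.21 Å at the transition state, and the finished ring has a C6-N1 distance of 1.46 Å at the product end of the path. The closing bond at the transition state has a C6-N1 bond order of 0.42 at the transition state. C6-N1 stands at 38% of its change in bond order. Along the chain, the transition state has a C8-C7 bond order of 1.32, a C6-C8 bond order of 1.46 and an N9-N1 bond order of 2.12. The saddle point is early, and along the path the bonds change in one stage.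

Now the two ends of the chain. The reactant end of the path has C6 with a charge of -0.30 e at the reactant end of the path and N1 with a charge of -0.11 e. The transition state has C6 with a charge of -0.34 e at the transition state and N1 with a charge of -0.08 e.

Next, the height of the climb. Barriers are counted from the reactant at its lowest located minimum; unless something else is named they are given in electronic energy, in the gas phase, at ωB97M-V/def2-TZVP//B3LYP-D3(BJ)/def2-SVP. In the calculation, the closure faces a 24.8 kcal/mol barrier at ωB97M-V/def2-TZVP//B3LYP-D3(BJ)/def2-SVP in the gas phase, in electronic energy, above the reactant at its lowest located minimum.

Where does the step end? The ring closes with a reaction energy of -16.8 kcal/mol at ωB97M-V/def2-TZVP//B3LYP-D3(BJ)/def2-SVP in the gas phase, in electronic energy, between the reactant and the product, each at its lowest located minimum.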